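Let me look at what is drawn. The nitrile imine is `C[N-:2][N+:8]#[C:4]C(F)(F)F`. A methyl group sits on N2. A trifluoromethyl group sits on C4. N8 stands between them with a positive formal charge, and N2 has the negative one. The two ends of this unit are a nitrogen and a carbon.

The alkene is `CCC/[CH:3]=[CH:1]\C`. C1 carries a methyl group. C3 carries a propyl chain. The two groups are cis on the double bond. Each alkene carbon also has one hydrogen. I commit to that reading.

What must happen? Each end of the three-atom unit has to find an alkene carbon. A ring of five atoms closes, made of N2, N8, C4, C1 and C3. There are two ways to pair the ends, and I write both down. Path 1 is `C[N-:2][N+:8]#[C:4]C(F)(F)F.CCC/[CH:3]=[CH:1]\C>>CCC[C@@H:3]1[N:2](C)[N:8]=[C:4](C(F)(F)F)[C@@H:1]1C`. Here C4-C1 forms and N2-C3 forms. Path 2 is `C[N-:2][N+:8]#[C:4]C(F)(F)F.CCC/[CH:3]=[CH:1]\C>>CCC[C@@H:3]1[C:4](C(F)(F)F)=[N:8][N:2](C)[C@@H:1]1C`. Here C4-C3 forms and N2-C1 forms. Two bonds form on each path. C1-C3 drops to a single bond on each, and C4-N8 drops from a triple to a double bond. The ring atoms are the same on both paths. The difference lies in which alkene carbon ends up bonded to which end. The propyl-bearing carbon sits next to N2 in path 1 and next to C4 in path 2.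

The forecaster reasoned that methyl and propyl would be nearly equal as alkyl donors. It thought that the size of the groups would then decide the orientation. It argued that the trifluoromethyl group would be the larger group on the dipole. It judged that the propyl chain would be the larger group on the alkene. It reasoned that C4 should pair with C1 and that N2 should meet C3. The forecaster expected that path 1 would have the lower barrier.

The level is ωB97M-V/def2-TZVP//B3LYP-D3(BJ)/def2-SVP in the gas phase, the energies are given in electronic energy and a barrier is counted from the separated molecules, unless something else is named. The blind forecast that path 1 would have the lower barrier does not hold: the barrier in electronic energy above the separated molecules at ωB97M-V/def2-TZVP//B3LYP-D3(BJ)/def2-SVP in the gas phase on path 1, 7.6 kcal/mol, and that on path 2, 7.5 kcal/mol, are about the same.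

Now I walk each path to its transition state. On path 1 the optimised structure has C4-C1 at 2.37 Å and N2-C3 at 2.46 Å at the transition state of path 1. Path 2 shows C4-C3 at 2.36 Å and N2-C1 at 2.46 Å at the transition state of path 2.

I fix one term before I judge position: by bond order is meant the Wiberg bond order in the IAO basis, by charge the IAO charge, at B3LYP-D3(BJ)/def2-SVP. The transition state is early in both paths.

Back to the gap between the two paths. The barrier in electronic energy above the separated molecules at ωB97M-V/def2-TZVP//B3LYP-D3(BJ)/def2-SVP in the gas phase of path 2 and that of path 1 lie 0.1 kcal/mol apart, which counts as about the same. Path 2 and path 1 lie too close to name a winner.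

Then I turn to the alkene carbons at the transition state. Path 1 has -0.14 e on C1 at the transition state of path 1 and -0.12 e on C3. Path 2 has -0.15 e on C3 at the transition state of path 2 and -0.11 e on C1. For the ends of the nitrile imine, the two paths are about the same in the charge on C4 and the charge on N2, all at the transition state.

The products are next. The reaction energy in electronic energy between the separate, relaxed molecules of the two sides at ωB97M-V/def2-TZVP//B3LYP-D3(BJ)/def2-SVP in the gas phase on path 1, -75.6 kcal/mol, is lower than that on path 2, -74.3 kcal/mol.

One last pair of barriers remains. The barrier in electronic energy above the separated molecules at B3LYP-D3(BJ)/def2-SVP in the gas phase on path 1, 2.4 kcal/mol, and that on path 2, 2.2 kcal/mol, are about the same.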